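The forecaster sees the structures, the bonds that change, the level and the medium. It sees no number of the calculation: no energy, no distance, no bond order.

What stands on the page is this reaction: `C[Se@@:1](=[O:7])[CH2:9][CH:4](c1ccco1)c1ccco1>>C[Se:1][OH:7].c1coc([C:4](c2ccco2)=[CH2:9])c1`. In the reactant, Se1 bears a methyl group, the oxygen O7 and the methylene carbon C9. C9 is joined to C4, and C4 carries H4 and two furyl rings. Reading across the arrow, H4-O7 forms, H4-C4 breaks and C9-Se1 breaks, while C4-C9 rises to a double bond and Se1-O7 drops to a single bond. The two products are `C[Se]O` and `C=C(c1ccco1)c1ccco1`.

As drawn, from left to right, this step is a selenoxide syn elimination.

What should a reader of the structures alone make of this? The forecaster reasoned that the two furyl rings on C4 would activate H4 doubly. The new double bond between C4 and C9 should be conjugated with both rings, and negative character at C4 should spread into them. The forecaster concluded that this activation would bring the barrier down.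

The same rings were thought to pull the transition state toward the hydrogen transfer. H4 should have moved a good way toward O7, and C9-Se1 should be stretched only moderately. The forecaster judged that O7 would be a good internal base. It reasoned that the carbon-selenium bond would be soft and would need no great lengthening to reach the transition state. The forecaster concluded that the transition state would be central, with H4 in transit and C9-Se1 stretched but unbroken.

Is there a transition state linking the two ends directly? The calculation locates one with a single imaginary frequency of 1176i cm-1. The path runs in one stage. Of the stretching of the three forming and breaking bonds in the imaginary mode, H4-C4 makes up 50%, while of the stretching of the three forming and breaking bonds in the imaginary mode, C9-Se1 makes up 0%.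

How long is the breaking carbon-hydrogen bond at that point? The path has H4-C4 at 1.11 Å at the reactant end of the path and H4-C4 at 1.35 Å at the transition state. The forecast of 1.35 Å for H4-C4 was exactly right, which counts as a hit. Its partner in the transfer appears in the computed path as H4-O7 at 1.28 Å and H4-O7 at 0.97 Å at the product end of the path.

The carbon-selenium bond is the next question. The optimised structures have C9-Se1 at 2.00 Å at the reactant end of the path and C9-Se1 at 2.25 Å at the transition state. The forecast of 2.35 Å for C9-Se1 was 0.10 Å too long, which counts as a hit.

How high is the climb to this structure? The level is PBE0-D3(BJ)/def2-TZVP//B3LYP-D3(BJ)/def2-SVP in the gas phase, the energies are given in enthalpy and a barrier is counted from the minimum at the reactant end of the path, unless something else is named. The barrier in enthalpy above the minimum at the reactant end of the path in the gas phase, always with the saddle point and the minima on both sides as optimised at B3LYP-D3(BJ)/def2-SVP, comes to 8.6 kcal/mol at B3LYP-D3(BJ)/def2-SVP, 11.6 kcal/mol at B3LYP-D3(BJ)/6-31G(d), 15.0 kcal/mol at M06-2X/def2-TZVP, 8.8 kcal/mol at PBE0-D3(BJ)/def2-SVP and 12.2 kcal/mol at PBE0-D3(BJ)/def2-TZVP. As to the height itself, the blind forecast of 19.0 kcal/mol for the barrier in enthalpy above the minimum at the reactant end of the path at PBE0-D3(BJ)/def2-TZVP//B3LYP-D3(BJ)/def2-SVP in the gas phase was 6.8 kcal/mol too high. The step as a whole comes out with a -6.7 kcal/mol reaction energy in enthalpy between the minima at the two ends of the path at PBE0-D3(BJ)/def2-TZVP//B3LYP-D3(BJ)/def2-SVP in the gas phase.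

Does a continuum around the molecule change the height? At B3LYP-D3(BJ)/def2-SVP, in electronic energy, the SMD (solvation model based on density) continuum model of acetonitrile in place of the gas phase raises the barrier, counted from the reactant at its lowest located minimum, by 2.0 kcal/mol. For the other solvent, at B3LYP-D3(BJ)/def2-SVP, in electronic energy, the SMD (solvation model based on density) continuum model of toluene in place of the gas phase raises the barrier, counted from the reactant at its lowest located minimum, by 1.1 kcal/mol.

What remains is how far each bond has come. Bond orders are Wiberg bond orders in the IAO basis and charges are IAO charges, at B3LYP-D3(BJ)/def2-SVP. At Se1 the calculation has 1.08 e on Se1 at the reactant end of the path and 0.85 e on Se1 at the transition state. At O7 it has -0.87 e on O7 at the reactant end of the path and -0.72 e on O7 at the transition state. The electronic structure of the transition state shows H4-C4 with a bond order of 0.44, H4-O7 with a bond order of 0.42 and C9-Se1 with a bond order of 0.63. H4-C4 has covered 50% of the way to its product bond order. H4-O7 has covered 48% of the way to its product bond order. C9-Se1 has covered 26% of the way to its product bond order. On average the three forming and breaking bonds stand at 41% of their change in bond order, and the calculation assigns a synchronicity of 0.81 at the transition state. At the transition state, C9-Se1 is less advanced than H4-C4.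

Now the look of the transition state: the blind forecast that the transition state would be central holds: this is a central transition state.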